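`C[C:8]1=[CH:5]C[CH:6]=[CH:9]1.O=C/[CH:1]=[CH:7]/Cl`

Student: How high is the barrier for this cycloaddition, and how does the number depend on the level at which it is evaluated?

Tutor: Begin with the ring of six reacting atoms at the saddle point: C5, C8, C9 and C6 from one molecule, C1 and C7 from the other. The four come from the diene `C[C:8]1=[CH:5]C[CH:6]=[CH:9]1`, a five-membered carbocycle that carries a methyl group on C8. The two come from the dienophile `O=C/[CH:1]=[CH:7]/Cl`, where C1 bears the aldehyde group and C7 bears the chlorine. With labels, the whole step is `C[C:8]1=[CH:5]C[CH:6]=[CH:9]1.O=C/[CH:1]=[CH:7]/Cl>>C[C:8]1=[CH:9][C@H:6]2C[C@@H:5]1[C@H:7](Cl)[C@H:1]2C=O`.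

Now read the bonds. C5-C7 forms and C6-C1 forms. C5-C8 drops to a single bond, and C9-C6 drops to a single bond as well. C8-C9 rises to a double bond. C7-C1 drops to a single bond. The product `CC1=C[C@H]2C[C@@H]1[C@H](Cl)[C@H]2C=O` is bicyclic, with the chlorine and the aldehyde group on neighbouring carbons. The transition state is endo, and the diene is s-cis.

The structures say which bonds change; they give no height. For that we need a convention: what follows is electronic energy at B3LYP-D3(BJ)/def2-SVP in the gas phase wherever nothing else is named, with each barrier counted from the separated molecules. The saddle point and the minima on both sides were optimised at that level, and every other level here is a single point on those geometries.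

What does the climb cost at the geometry's own level? The calculation gives a barrier in electronic energy above the separated molecules at B3LYP-D3(BJ)/def2-SVP in the gas phase that comes to 4.6 kcal/mol. What is released? The same level yields a reaction energy in electronic energy between the separate, relaxed molecules of the two sides at B3LYP-D3(BJ)/def2-SVP in the gas phase that comes to -29.1 kcal/mol.

Which numbers appear at the next level? There one finds a barrier in electronic energy above the separated molecules at M06-2X/6-31G(d)//B3LYP-D3(BJ)/def2-SVP in the gas phase that comes to 7.0 kcal/mol, alongside a reaction energy in electronic energy between the separate, relaxed molecules of the two sides at M06-2X/6-31G(d)//B3LYP-D3(BJ)/def2-SVP in the gas phase that comes to -35.3 kcal/mol. As for the shift, in electronic energy in the gas phase, the change from B3LYP-D3(BJ)/def2-SVP to M06-2X/6-31G(d)//B3LYP-D3(BJ)/def2-SVP raises the barrier, counted from the separated molecules, by 2.5 kcal/mol.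

And at the remaining level? The computed values are a barrier in electronic energy above the separated molecules at PBE0-D3(BJ)/def2-SVP//B3LYP-D3(BJ)/def2-SVP in the gas phase that comes to 2.5 kcal/mol and a reaction energy in electronic energy between the separate, relaxed molecules of the two sides at PBE0-D3(BJ)/def2-SVP//B3LYP-D3(BJ)/def2-SVP in the gas phase that comes to -38.9 kcal/mol. Here, in electronic energy in the gas phase, the change from B3LYP-D3(BJ)/def2-SVP to PBE0-D3(BJ)/def2-SVP//B3LYP-D3(BJ)/def2-SVP lowers the barrier, counted from the separated molecules, by 2.1 kcal/mol.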